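To make and break in `C[NH:8][C:7]1=CC1.O=[C:3]=[O:5]>>C[NH:8][C:3](=O)[O:5][C:7]1=CC1`: C3-N8 and C7-O5 to make, N8-C7 to break. The steps of its class are taken from two public data sets and computed anew: those in which the same pattern of bonds between the same elements forms, breaks and changes in order.

Now the partners, atom by atom. The amine partner is built on a three-membered carbon ring with one ring double bond. C7 is one of the two doubly bonded ring carbons, and N8 is its substituent. The third ring atom is a methylene carbon, joined to C7 by a single bond. N8 bears a methyl group and one hydrogen besides its bond to C7. The other partner is carbon dioxide: C3 in the middle, double-bonded to O5 on one side and to an unlabelled oxygen on the other.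

So carbon dioxide has to end up between N8 and C7. N8 leaves C7 and attaches to C3, while O5 takes the place of N8 on C7. C3-O5 drops to a single bond. The unlabelled oxygen stays double-bonded to C3. At the saddle point the reacting atoms C3, N8, C7 and O5 form a ring of four atoms.

Neither the methyl group on N8 nor the methylene carbon appears among the changing bonds, and no hydrogen changes its atom. The product is a carbamate, and what is new in it are the bonds C3-N8 and C7-O5. C3 now bears N8, O5 and the carbonyl oxygen; N8 bears methyl, hydrogen and C3; O5 links C3 to C7; and C7 bears oxygen on the intact ring, its ring double bond still drawn.

Geometries from B3LYP-D3(BJ)/def2-SVP; on them electronic energies in the gas phase, barriers from the separated molecules. The barrier of this step: 59.2 kcal/mol at M06-2X/def2-TZVP; 57.9 kcal/mol at ωB97M-V/def2-TZVP; the move, -1.3 kcal/mol. The 121 steps of its class computed alike show -1.0 kcal/mol in the median for that change, eight of ten between -2.4 kcal/mol and -0.1 kcal/mol: this step lies inside that span. The barrier at M06-2X/def2-TZVP with the class's median added came within 1.4 kcal/mol of the barrier at ωB97M-V/def2-TZVP in eight of ten or more of these steps: allow for as much on a next step of the class. For this step the sum is 58.2 kcal/mol and the barrier at ωB97M-V/def2-TZVP 57.9 kcal/mol: 0.3 kcal/mol apart, within the allowance; without the median added the miss is 1.3 kcal/mol; this step is one of the 121 steps counted.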